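On the carbonyl side we draw a stereocentre bearing a chlorophenyl ring and a branched four-carbon chain, and on the nitrogen side a five-membered ring holding nitrogen and sulfur: `[O:1]=[C:3]([NH:4][c:5]1nccs1)[C@H](c1ccc(Cl)cc1)CC(C)C`, compound P. We label the amide first: O1 sits on C3, H4 sits on N4, and C5 belongs to the ring. Our second drawing, `C1N(CCN([C:12](=[O:11])[C:9]([NH:8][c:6]2ccc(OC)cc2)=[O:10])C1)c1ccccc1`, compound Q, carries a methoxyphenyl ring on N8 through C6, with the methoxy group opposite C6. Its C9 is bonded to C12, a second carbonyl carbon, and C12 carries a piperazine ring with a phenyl group on the far nitrogen. Our third drawing, `c1c([C@@H]2CC(=O)NC(C)=C2[C:17](=[O:16])[NH:13][c:15]2ccc3c(c2F)cn[nH]3)ccc(c1)C(F)(F)F`, compound R, places a fused bicyclic indazole on N13 through C15, with a fluorine on the ring carbon beside C15. Its C17 sits on a six-membered lactam ring, which also carries a methyl group and a trifluoromethylphenyl ring.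

The step, each time, is a turn about the carbon-nitrogen bond in an N-aryl amide.

Which of the three pays the lowest toll for the turn, and which pays the highest?

Both energies and geometries rest on OrbMol v2 (a neural network potential).

We take the drawings in order, starting with the thiazole amide. The side of O1 of compound P is held by C5 in the starting form and by H4 in the final form. C3-N4 of compound P goes from 1.37 Å in the starting form to 1.45 Å at the top of the barrier and to 1.38 Å in the final form. A turn about N4-C5 of compound P comes with the motion.

The measure is gas-phase electronic energy, from the starting form.

We write down a barrier of 17.8 kcal/mol for compound P.

A single starting conformer stands behind each barrier.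

The end of compound P lies 5.4 kcal/mol above the start.

The potential imitates ωB97M-V with def2-TZVPD.

Now we move the pen to the second drawing, where O11 on C12 sits one bond along from C9 and H8 sits on N8. The side of O10 of compound Q is held by C6 in the starting form and by H8 in the final form. At the top of the barrier C9-N8 of compound Q comes to 1.44 Å; it is 1.34 Å in the starting form and 1.36 Å in the final form. The contact H8···O11 of compound Q reads 3.8 Å at the top of the barrier, against 2.0 Å in the starting form and 4.1 Å in the final form. C6-N8 of compound Q turns as well on the way. The group joined through C9-C12 of compound Q turns as well. Beside the first entry on the board we add a 23.1 kcal/mol barrier for compound Q. The second minimum of compound Q sits 4.8 kcal/mol above the first.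

Each molecule has a single computed transition state here, and others may exist.

The third drawing completes the set, with O16 on C17, H13 on N13, and the fluorinated ring attached at C15. The side of O16 of compound R is held by H13 in the starting form and by C15 in the final form. C17-N13 of compound R reads 1.44 Å at the top of the barrier, against 1.38 Å in the starting form and 1.37 Å in the final form. The group joined through N13-C15 of compound R turns as well. Our last entry is a barrier of 12.8 kcal/mol for compound R. The end of compound R lies 1.4 kcal/mol above the start.

From the lowest barrier to the highest the order is compound R, compound P, compound Q.

We step back and look at the whole board, where the chlorophenyl ring, the piperazine ring and the lactam ring all remain in the drawings.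

These molecules differ in more than the groups next to the axis.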